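How high is the barrier when the cyclohexyl nitrile oxide meets the terminal alkene of the substrate? The step as drawn: `N#C/C(=N\OC[CH:4]=[CH2:1])C(=O)NCC1=NO[C@H](c2ccccc2)C1.C1CCC([C:6]#[N+:2][O-:5])CC1>>N#C/C(=N\OC[C@H:4]1[CH2:1][C:6](C2CCCCC2)=[N:2][O:5]1)C(=O)NCC1=NO[C@H](c2ccccc2)C1`. The drawing shows a cycloaddition of a nitrile oxide to a terminal alkene.

Begin with the atoms. The alkene of the substrate is C1-C4. C1 is the terminal carbon and carries two hydrogens; C4 carries one hydrogen and a methylene group, and that methylene is joined to an oxygen on a nitrogen. The cyano group, the amide and the phenyl-bearing ring sit on none of the reacting atoms. The nitrile oxide is the row C6, N2, O5, with the cyclohexyl ring on C6 and O5 at the other end of the row.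

Now read across the drawing. C1-C6 forms, and C4-O5 forms. C1-C4 turns into a single bond. C6-N2 drops to a double bond. The product holds a new five-membered ring, with the cyclohexyl ring on one of its carbons and the methylene group on another. Going round that ring, the atoms are C1, C4, O5, N2 and C6. In the product C1 is a methylene carbon between C4 and C6, and C4 carries O5, C1, one hydrogen and the methylene group of the side chain.

The drawing leaves the rest open. How far apart are the atoms of the new bonds at the saddle point? How do those distances compare with the lengths in the product? What is the barrier, and where does the step end? The energies and geometries stem from OrbMol v2 (a neural network potential). The potential stands in for ωB97M-V/def2-TZVPD. A small network taught on similar steps at the potential's target DFT level corrected geometries and energies alike.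

The saddle point has lengths of 2.16 Å for C1-C6 and 2.26 Å for C4-O5 at the saddle. Set beside that stand C1-C6 measuring 1.51 Å at the product end of the path and C4-O5 measuring 1.44 Å at the product end.

That brings us to the height, and for that, barriers count from the two partners' complex, as gas-phase electronic energy. In the calculation the step has an activation barrier of 19.7 kcal/mol. For the step as a whole, the computed figure is an energy change of -39.7 kcal/mol, from one end of the path to the other. Just one starting conformer and arrangement of the partners was followed.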